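`C[C:5](C)=[CH2:7].CC(C)[C:10](=[O:3])[O:4][OH:8]`

C7-O8, C5-O8 and H8-O3 have to form, and O8-H8 and O8-O4 have to break, in `C[C:5](C)=[CH2:7].CC(C)[C:10](=[O:3])[O:4][OH:8]>>C[C:5]1(C)[CH2:7][O:8]1.CC(C)[C:10]([OH:3])=[O:4]`. As drawn, from left to right, this step is an epoxidation of an alkene by a peracid (the Prilezhaev reaction).

Read the atoms off the drawing. O8 starts in `CC(C)[C:10](=[O:3])[O:4][OH:8]`, bonded to O4 and to H8, and ends in `C[C:5]1(C)[CH2:7][O:8]1`, bonded to C5 and C7. H8 leaves O8 and ends on O3, the oxygen drawn double to C10. In the drawn structures C7-C5 drops to a single bond, C10-O3 drops to a single bond and O4-C10 rises to a double bond. The molecule `CC1(C)CO1` as drawn holds a three-membered ring.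

So much the structures give. A sceptic now asks what a barrier for this step refers to. Which kind of energy is meant, at what level, and counted from what? Unless the sentence names something else, read every energy as electronic energy at ωB97M-V/def2-TZVP on geometries from B3LYP-D3(BJ)/def2-SVP in the gas phase and every barrier as measured from the separated molecules.

With those terms fixed, how high is the saddle point? The calculation finds a 21.8 kcal/mol barrier above the separated molecules, in electronic energy at ωB97M-V/def2-TZVP//B3LYP-D3(BJ)/def2-SVP in the gas phase.

Is that the one figure worth quoting? The two partners also form a complex, the minimum at the reactant end of the path, and that minimum is a starting point of its own. The same saddle point carries a 26.7 kcal/mol barrier above the complex of the two partners, in electronic energy at ωB97M-V/def2-TZVP//B3LYP-D3(BJ)/def2-SVP in the gas phase.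

How far apart do the two starting points lie at the level on which the geometries were optimised? Counted from the complex of the two partners the barrier in electronic energy at B3LYP-D3(BJ)/def2-SVP in the gas phase is 7.0 kcal/mol higher than counted from the separated molecules. One caution: in a basis of this size each partner borrows the other's basis functions once the two are close, which lowers the complex and the transition state by a few kcal/mol against the separated molecules (basis-set superposition).

Now leave every structure untouched and ask what remains of the figure when only the level of theory changes. With the saddle point and the minima on both sides kept as optimised at B3LYP-D3(BJ)/def2-SVP, the barrier in electronic energy above the separated molecules in the gas phase comes to 10.6 kcal/mol at B3LYP-D3(BJ)/def2-SVP, 12.0 kcal/mol at B3LYP-D3(BJ)/def2-TZVP, 23.7 kcal/mol at M06-2X/6-31G(d), 21.7 kcal/mol at ωB97X-D/def2-TZVP and 21.8 kcal/mol at ωB97M-V/def2-TZVP.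

The sceptic wants each shift separately, set against the level of the geometries. For the first comparison, going from B3LYP-D3(BJ)/def2-SVP to B3LYP-D3(BJ)/def2-TZVP//B3LYP-D3(BJ)/def2-SVP, in electronic energy in the gas phase, raises the barrier, counted from the separated molecules, by 1.4 kcal/mol. For the second, going from B3LYP-D3(BJ)/def2-SVP to M06-2X/6-31G(d)//B3LYP-D3(BJ)/def2-SVP, in electronic energy in the gas phase, raises the barrier, counted from the separated molecules, by 13.1 kcal/mol. For the third, going from B3LYP-D3(BJ)/def2-SVP to ωB97X-D/def2-TZVP//B3LYP-D3(BJ)/def2-SVP, in electronic energy in the gas phase, raises the barrier, counted from the separated molecules, by 11.1 kcal/mol.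

One question remains: where does the step lead? Its two ends are minima, and the energy between them is a separate quantity from any barrier. The path has a reaction energy of -55.0 kcal/mol between the minima at the two ends of the path, in electronic energy at ωB97M-V/def2-TZVP//B3LYP-D3(BJ)/def2-SVP in the gas phase. The path has a reaction energy of -55.3 kcal/mol between the minima at the two ends of the path, in electronic energy at B3LYP-D3(BJ)/def2-SVP in the gas phase.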